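`C[Si:4](C)(C)[CH2:2][C:5](c1ccccc1)=[O:9]`

Si4-O9 has to be made and Si4-C2 has to be broken in `C[Si:4](C)(C)[CH2:2][C:5](c1ccccc1)=[O:9]>>C[Si:4](C)(C)[O:9][C:5](c1ccccc1)=[CH2:2]`. As drawn, from left to right, this step is a 1,3-shift of a silyl group from carbon to oxygen.

On the left stands a ketone. Its carbonyl carbon, C5, carries O9 by a double bond, a phenyl ring and the methylene carbon C2. C2 has two hydrogens and is bonded to C5 on one side and to Si4 on the other. Si4 carries three methyl groups, and C2 is its fourth partner, which makes this a trimethylsilyl group on carbon. O9 is bonded to C5 alone.

On the right stands a silyl enol ether. O9 is the fourth partner of Si4 here, and it is an ether oxygen with two partners, Si4 and C5. C5-O9 drops to a single bond, and C2-C5 rises to a double bond. C2 is a methylene end, with two hydrogens and C5 as its one partner besides them. C5 is an alkene carbon that bears the phenyl ring and O9.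

Both levels are run on one set of geometries, from B3LYP-D3(BJ)/def2-SVP; each reaction energy is taken between the reactant and the product, each at its lowest located minimum; the energies are electronic, in the gas phase. At B3LYP/def2-SVP this step's reaction energy is -6.9 kcal/mol; at B3LYP-D3(BJ)/def2-SVP it is -6.4 kcal/mol, a shift of +0.5 kcal/mol. For this class (203 counted steps), the same change of level shifts the reaction energy by +1.4 kcal/mol in the median, by +0.2 kcal/mol to +2.8 kcal/mol in eight of ten; this step is among those counted and lies inside that span. For a further step in this class, the class's rule gives its reaction energy at B3LYP-D3(BJ)/def2-SVP as the one at B3LYP/def2-SVP plus 1.4 kcal/mol, usually to within 1.4 kcal/mol (how far the span above reaches from its median); the margin is on the shift between the two levels alone, not on how accurate either level is. Worked on this step, -6.9 kcal/mol plus 1.4 kcal/mol makes -5.5 kcal/mol; the value computed at B3LYP-D3(BJ)/def2-SVP is -6.4 kcal/mol; the difference, 0.9 kcal/mol, is inside the margin.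

How often such an estimate holds was counted on some computed cases of the class; for further cases it may hold less often.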